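Start with the bonds in `C[C:7]#[N+:3][C-:4](C)C.C1CC[C:8](=[O:6])C1>>C[C:7]1=[N:3][C:4](C)(C)[O:6][C:8]12CCCC2`: C7-C8 forms, C4-O6 forms, and C8-O6 drops to a single bond. The drawn triple bond ends up as a double bond in the product. The step drawn here, read from left to right, is a 1,3-dipolar cycloaddition of a nitrile ylide to a carbonyl group. Partner A is `C[C:7]#[N+:3][C-:4](C)C`, which bears N3, C4 and C7, and partner B is `[O:6]=[C:8]1CCCC1`, which bears O6 and C8.

What sits on the reacting atoms? C4 carries two methyl groups, C7 carries one methyl group, and C8 is the carbonyl carbon of partner B. Partner B is a five-membered ring, and the product keeps that ring and adds a second five-membered ring, the two sharing one carbon.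

A word on terms: the charges are IAO charges and the bond orders are of Wiberg's kind, in the IAO basis, at B3LYP-D3(BJ)/def2-SVP. Three things are open. How far has each new bond come at the transition state, which one is further along, and how high is the climb?

The optimised saddle point has a single imaginary frequency of 213i cm-1 and C7-C8 at 2.20 Å and C4-O6 at 2.39 Å at the transition state. In the product you find C7-C8 at 1.52 Å at the product end of the path and C4-O6 at 1.44 Å. How far is that in bond order? The saddle point carries a C7-C8 bond order of 0.33 at the transition state and a C4-O6 bond order of 0.12. Put as progress, C7-C8 has covered 34% of the way to its product bond order, and C4-O6 has covered 13% of the way to its product bond order. Along the path C4-O6 lags behind C7-C8. What about two of the bonds losing order? Here the calculation finds a C8-O6 bond order of 1.61 at the transition state and an N3-C4 bond order of 1.53. N3-C4 is drawn single on both sides, and only its computed order falls. Which partner gives up electrons on the way? Partner A has given up 0.27 e of charge at the transition state, and partner B has taken up 0.27 e of charge at the transition state. What kind of path is this? This is an early transition state, and the path has a single stage.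

How high is the saddle point? For the energies, here the level is ωB97M-V/def2-TZVP//B3LYP-D3(BJ)/def2-SVP in the gas phase, energies are told in electronic energy with zero-point energy and a barrier is measured from the separated molecules, save where something else is named. The calculation gives a 0.3 kcal/mol barrier above the separated molecules, in electronic energy with zero-point energy at ωB97M-V/def2-TZVP//B3LYP-D3(BJ)/def2-SVP in the gas phase. A second count gives a 7.5 kcal/mol barrier above the complex of the two partners, in electronic energy with zero-point energy at ωB97M-V/def2-TZVP//B3LYP-D3(BJ)/def2-SVP in the gas phase. Where does the step end? It closes with a reaction energy that comes to -57.3 kcal/mol between the separate, relaxed molecules of the two sides, in electronic energy with zero-point energy at ωB97M-V/def2-TZVP//B3LYP-D3(BJ)/def2-SVP in the gas phase.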